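`CNC(=O)/[CH:7]=[CH:6]\[CH:4]=[CH:5]/[CH:3]=[CH2:8]>>CNC(=O)[C@@H:7]1[CH2:8][CH:3]=[CH:5][CH:4]=[CH:6]1`

`N#Cc1cccc(/[CH:7]=[CH:6]\[CH:4]=[CH:5]/[CH:3]=[CH2:8])c1>>N#Cc1cccc([C@@H:7]2[CH2:8][CH:3]=[CH:5][CH:4]=[CH:6]2)c1`

Each of the two reactions drawn here, read from left to right, is a 6 pi electrocyclic ring closure.

The single change between the two structures is the group on C7, a chain end and an atom that gains a bond: the methylcarbamoyl member carries a methylcarbamoyl group there, and the 3-cyanophenyl member carries a 3-cyanophenyl group. In the methylcarbamoyl member the carbonyl carbon of the group is bonded to C7, with its oxygen doubly bonded and its nitrogen bearing a methyl group. In the 3-cyanophenyl member a benzene ring is bonded to C7 through one ring carbon, and the cyano group stands on that ring at the meta position. Each reactant is a hexatriene chain running C7, C6, C4, C5, C3, C8, with C8 as its unsubstituted methylene end. In both members C8-C7 forms and joins the two chain ends, and no bond breaks. C8-C3, C5-C4 and C6-C7 each drop to a single bond, while C3-C5 and C4-C6 each rise to a double bond. Each product is a six-membered carbocycle, a cyclohexadiene. In that ring C8 is a methylene carbon, and C7 carries one hydrogen and the changed group.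

Which barrier is the lower is said only for gaps over 1.0 kcal/mol; either member's barrier starts from the reactant at its lowest located minimum; one set of geometries, from the gas phase, serves both media; electronic energy and the level B3LYP-D3(BJ)/def2-SVP apply to every barrier here.

In the gas phase the calculation gives 29.2 kcal/mol for the methylcarbamoyl member and 30.3 kcal/mol for the 3-cyanophenyl member; the gap is 1.1 kcal/mol, and the lower barrier is the methylcarbamoyl member's.

The barriers in a conductor-like polarizable continuum model of acetonitrile are 30.6 kcal/mol for the methylcarbamoyl member and 31.0 kcal/mol for the 3-cyanophenyl member; with 0.4 kcal/mol between the two, the barriers are too close to call.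

The barriers move by +1.4 kcal/mol for the methylcarbamoyl member and by +0.7 kcal/mol for the 3-cyanophenyl member between the gas phase and the conductor-like model of acetonitrile: the gap (the 3-cyanophenyl member's barrier less the methylcarbamoyl member's) goes from +1.1 kcal/mol to +0.4 kcal/mol and so moves by 0.7 kcal/mol.

With 108 pairs of 88 reactions of this class counted, the same change of medium moves a barrier by 0.2 kcal/mol in the median and a pair's gap by 0.2 kcal/mol, sizes without sign; eight of ten gaps move by 0.5 kcal/mol or less; where the gap is called in the gas phase, in 74 pairs, the order holds in the conductor-like model of acetonitrile in 67, turns in none and is too close to call in 7; the count takes in this pair too.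

For a further pair of this class, the gap in the gas phase stands for the gap in the conductor-like model of acetonitrile, give or take 0.5 kcal/mol in eight cases of ten; a barrier by itself moves by 0.2 kcal/mol in the median, no further than a gap (0.2 kcal/mol); none of these numbers says how accurate the continuum model is.

The gap of this pair moves by 0.7 kcal/mol, which lies beyond the 0.5 kcal/mol that covers eight cases of ten; the pair's order, called in the gas phase, comes too close to call in the conductor-like model of acetonitrile.

How often such an estimate holds was counted on some computed cases of the class; for further cases it may hold less often.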